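The ring of five atoms in which the bonds change is laid out in `Cl[C:7]#[N+:8][N-:3]c1ccccc1.CS[C:9]#[CH:5]>>CS[c:9]1[n:3](-c2ccccc2)[n:8][c:7](Cl)[cH:5]1`: C7, N8 and N3 come from one reactant, C5 and C9 from the other. The three-atom unit is an open chain with formal charges. C7 carries a chlorine atom and is triple-bonded to N8, which holds the positive charge; N3 holds the negative charge and carries a phenyl group. The other reactant is a small alkyne, in which C5 carries a hydrogen atom and C9 a methylthio group, a sulfur atom capped by a methyl group. The two ends of the chain meet the two alkyne carbons: C7-C5 forms at one side and N3-C9 forms at the other. The triple bonds C7-N8 and C5-C9 of the reactants appear in the product as ring bonds. The product is a neutral ring compound that carries no formal charges. N3 now bears bonds to N8, to C9 and to the phenyl group, and C5 bears C7, C9 and its hydrogen atom.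

A card (a summary in numbers, counted over reactions of one class) of this reaction's class rests on 30 reactions that we have computed ourselves; each is, as drawn, a 1,3-dipolar cycloaddition of a nitrile imine to an alkyne; these reactions all pair a nitrile imine with a terminal alkyne; where a reaction has more than one path, the card counts the one that bonds the substituted carbon of the alkyne to the nitrogen end of the dipole. Energies are electronic energies at ωB97M-V/def2-TZVP//B3LYP-D3(BJ)/def2-SVP in the gas phase; a barrier counts from the separated molecules. The barriers on the card centre on a median of 6.0 kcal/mol and, for eight of ten, stay between 1.4 kcal/mol and 8.8 kcal/mol. For a member left out, the estimate by the others' median lies 2.5 kcal/mol from its calculated barrier on the mean; it comes within two kcal/mol for 47% of the members. Left out in its turn, this reaction is given 6.0 kcal/mol. This reaction's calculated barrier is 3.4 kcal/mol. Of the card's barriers eight in ten fill a range, and this one lies inside it. By 2.6 kcal/mol the estimate is too high: a miss about as large as the card's mean error, 2.5 kcal/mol. At the saddle point, for C7-C5 the card's middle eight tenths run from 2.24 Å to 2.35 Å, the card's estimate is 2.29 Å, the calculated length 2.33 Å; for N3-C9 the card's middle eight tenths run from 2.45 Å to 2.70 Å, the card's estimate is 2.61 Å, the calculated length 2.68 Å.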